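`C[C:7](N[CH:8]=[O:9])=[C:3](C)C`

On the drawing, the alkene carbon C7 carries a methyl group and the nitrogen of a formamide, its partner C3 carries two methyl groups, and the formyl carbon C8 carries one hydrogen, that same nitrogen and the double-bonded oxygen O9: `C[C:7](N[CH:8]=[O:9])=[C:3](C)C>>C[C:7]12N[CH:8]1[O:9][C:3]2(C)C`. The steps classed with this one are steps that start from one molecule, taken from a public data set and computed anew; they share one pattern of bonds with it: a carbon-carbon bond forms, a carbon-oxygen bond forms, a carbon-carbon double bond becomes a single bond and a carbon-oxygen double bond becomes a single bond. Membership goes by the changing bonds and by which of them share an atom, not by what else the molecule bears; the largest member has 9 non-hydrogen atoms.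

The starting material, `C[C:3](C)=[C:7](C)N[CH:8]=[O:9]`, is an alkene with four carbon or nitrogen groups on its two carbons and no hydrogen on either of them. The nitrogen bears one hydrogen and links C7 to C8, and the atoms C3, C7, nitrogen, C8 and O9 make one open chain from the far end of the alkene to the formyl oxygen. Two bonds form in this step: C7-C8 joins an alkene carbon to the formyl carbon, and C3-O9 joins the other alkene carbon to the formyl oxygen. C7-C3 drops to a single bond, and C8-O9 drops to a single bond. At the saddle point the reacting atoms C7, C8, O9 and C3 form a ring of four atoms.

The product, `C[C:3]1(C)[O:9][CH:8]2N[C:7]21C`, has two new rings that share the C7-C8 bond: a three-membered ring of C7, C8 and the nitrogen, and a four-membered ring of C7, C8, O9 and C3. C7 and C3 each have four neighbours other than hydrogen, C8 bears its hydrogen with nitrogen and oxygen on the same carbon, and O9 is a ring ether oxygen.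

Gas phase, electronic energies, barriers from the minimum at the reactant end of the path; the geometries come from B3LYP-D3(BJ)/def2-SVP. -3.1 kcal/mol: by so much this step's barrier moves from B3LYP-D3(BJ)/def2-SVP, 86.3 kcal/mol, to ωB97M-V/def2-TZVP, 83.2 kcal/mol. That move has a median of -2.7 kcal/mol in its class (118 steps computed alike) and runs from -4.7 kcal/mol to -1.2 kcal/mol in eight of ten: this step lies inside that span. In eight of ten or more of these steps the class's median, added to the barrier at B3LYP-D3(BJ)/def2-SVP, gave the barrier at ωB97M-V/def2-TZVP to within 2.0 kcal/mol: on a next step of the class computed alike allow for that much. If nothing is added, this step's barrier at B3LYP-D3(BJ)/def2-SVP is 3.1 kcal/mol off the one at ωB97M-V/def2-TZVP; the class's median added gives a sum of 83.6 kcal/mol, 0.4 kcal/mol away: within the allowance. This step is one of the 118 steps counted.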